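The forecaster had the drawn structures, the list of bonds that change, and the level and medium of the calculation; it had no energy, no length and no bond order. The reactant is `C=[C:2](O)[NH:7][CH:9](N)[NH2:4]`, and the two products are `[H]/[N:7]=[CH:9]/N` and `C=[C:2](O)[NH2:4]`. Read off the drawings, C2 carries a hydroxyl group and a methylene group and is bonded to N7. N7 is bonded to C9, and C9 bears two amino groups, one of which is N4. Between reactant and products C2-N4 forms, N7-C2 breaks and C9-N4 breaks, while C9-N7 rises to a double bond. The four reacting atoms C2, N7, C9 and N4 make up a ring of four atoms at the saddle point, and every hydrogen keeps its place on the same atom in both drawings.

The forecaster reasoned that a four-centre exchange of this kind should be costly. It argued that the breaking and forming bonds could not align with the emerging pi system, and that two sigma bonds would be given up for one sigma bond and one pi bond. The forecaster thought that the hydroxyl group and the neighbouring carbon-carbon double bond could support C2 as N7 departs, and that the second amino group on C9 could help to expel N4. Even with this relief it expected the barrier to stay high. The forecaster judged that the two sides of the reaction should differ little in energy, and it inferred that the transition state would therefore be central. It expected the forming bond at C2 and the breaking bond at C2 to have about the same length there, with the breaking one expected to be slightly the shorter.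

The geometry comes before the energies. The saddle point shows C2-N4 at 1.64 Å and N7-C2 at 1.78 Å and C9-N4 at 1.55 Å at the transition state. The guess that the breaking bond at C2 would be slightly shorter than the forming one does not hold: the breaking bond is the longer of the two. For the electronic description, the charges are IAO charges and the bond orders are of Wiberg's kind, in the IAO basis, at B3LYP-D3(BJ)/def2-SVP on the data set's geometries. On how far each bond has come: C2-N4 has made 61% of its change in bond order at the transition state, and N7-C2 has made 46% of its change in bond order. For the third bond, C9-N4 has made 18% of its change in bond order. The calculation gives a bond order of 1.07 for C9-N7. Averaged over the ring, the three forming and breaking bonds have made 41% of their change in bond order on average, and the calculation gives a synchronicity of 0.71 at the transition state.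

For the energies a convention is needed: barriers are counted from the reactant as the data set optimised it on its own; unless something else is named they are given in electronic energy, in the gas phase, at B3LYP-D3/TZVP. The energies are the RGD1 data set's own, at B3LYP-D3/TZVP; the set assigned the saddle point to this reaction with a trained classifier and reports no path followed from it at a DFT level; bond orders and charges are ours, at B3LYP-D3(BJ)/def2-SVP on the data set's geometries. The calculation gives a 64.7 kcal/mol barrier in electronic energy at B3LYP-D3/TZVP in the gas phase (above the reactant as the data set optimised it on its own). The two sides are separated by a reaction energy of 6.1 kcal/mol in electronic energy at B3LYP-D3/TZVP in the gas phase (between the molecules of the two sides, each as the data set optimised it on its own). For the back reaction the calculation gives a reverse barrier of 58.6 kcal/mol in electronic energy at B3LYP-D3/TZVP in the gas phase (above the separate products, each as the data set optimised it on its own).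

The verdicts can now be set down item by item. On the height of the barrier, the blind forecast of 42.0 kcal/mol for the barrier in electronic energy at B3LYP-D3/TZVP in the gas phase (above the reactant as the data set optimised it on its own) came out 22.7 kcal/mol too low. On the forming bond, the blind forecast of 1.95 Å for C2-N4 at the transition state came out 0.31 Å too long. On the breaking bond at the same carbon, the forecast of 1.90 Å for N7-C2 came out 0.12 Å too long, which counts as a hit. On the position of the saddle point, the blind forecast that the transition state would be central holds: the saddle point is central.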